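What sits on and next to the reacting atoms? Read it off the drawing: `CO[C:7]1=[CH:6][CH:4]=[C:9](C)[CH2:2][S:8](=O)(=O)[CH2:3]1>>CO[C:7](/[CH:6]=[CH:4]\[C:9](C)=[CH2:2])=[CH2:3].O=[S:8]=O`. The step drawn here, read from left to right, is a cheletropic loss of sulfur dioxide from a 2,7-dihydrothiepine 1,1-dioxide to a hexa-1,3,5-triene whose middle double bond is cis along the chain. On the left you have one molecule, a seven-membered ring of six carbons and one sulfur. The sulfur atom S8 carries two oxo oxygens, and its two ring neighbours, C2 and C3, are methylene carbons. Next to those stand the two substituted ring carbons: C9, beside C2, bears a methyl group, and C7, beside C3, bears a methoxy group. Between C7 and C9 lie C6 and C4, each with one hydrogen. The ring's double bonds are C6-C7 and C4-C9. What stands on the right? Two molecules: the open-chain triene `[CH2:2]=[C:9](C)/[CH:4]=[CH:6]\[C:7](=[CH2:3])OC` and sulfur dioxide, `O=[S:8]=O`. Which bonds are gone? C2-S8 breaks and C3-S8 breaks, and S8 leaves with its two oxygens. Which bonds are new? No pair of atoms unbonded on the left is bonded on the right. Instead, C2-C9 rises to a double bond, C7-C3 rises to a double bond, and C4-C6 rises to a double bond. C4-C9 drops to a single bond, and C6-C7 drops to a single bond. C2 and C3 are the two methylene ends of the triene. By reaction energy is meant the difference between the separate, relaxed molecules of the two sides; the comparison is of electronic energies in the gas phase; the geometries come from B3LYP-D3(BJ)/def2-SVP and stay the same at both levels. The reaction energy of this step is 20.7 kcal/mol at B3LYP-D3(BJ)/def2-SVP, 23.4 kcal/mol at B3LYP-D3(BJ)/def2-TZVP; the shift is +2.7 kcal/mol. Over 137 counted steps of this class, the shift has a median of +3.2 kcal/mol, eight of ten from +1.7 kcal/mol to +3.9 kcal/mol; among those counted, this step lies inside that span. Given a further step of the class, the class's rule gives that step's reaction energy at B3LYP-D3(BJ)/def2-TZVP as the one at B3LYP-D3(BJ)/def2-SVP plus 3.2 kcal/mol, allowing 1.5 kcal/mol, that span's farthest reach from its median; such a margin covers the move from one level to the other and says nothing of the error left at the second. For this step the rule yields 20.7 kcal/mol plus 3.2 kcal/mol, that is 23.9 kcal/mol; the value computed at B3LYP-D3(BJ)/def2-TZVP is 23.4 kcal/mol; the two values lie 0.5 kcal/mol apart, inside the margin.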